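`C[B@@H-:8](c1c(F)c(F)c(F)c(F)c1F)[N+:7](C)=[CH2:4]`

I have to make H8-C4 and break B8-H8 in `C[B@@H-:8](c1c(F)c(F)c(F)c(F)c1F)[N+:7](C)=[CH2:4]>>C[B:8](c1c(F)c(F)c(F)c(F)c1F)[N:7](C)[CH3:4]`. On the left, B8 carries H8, a methyl group, a ring with five fluorines, and N7. C4 is a methylene end, double-bonded to N7. On the right, C4-N7 drops to a single bond. C4 has become a methyl group on N7, and the formal charges on B8 and N7 are gone. The step drawn here, read from left to right, is a hydride shift from boron to carbon in the Lewis adduct of a borane and an imine. The step starts from the Lewis adduct of the borane and the imine, and the B-N bond stays; the saddle point and the path are computed here for that adduct alone, in the gas phase.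

What do I need to find? How high is the saddle point? Which number do I mean when I say "the barrier"? How far does that number move when I change the kind of energy? How far when I change the level?

I fix my frame now: the setting, unless another is named: electronic energy, ωB97M-V/def2-TZVP//B3LYP-D3(BJ)/def2-SVP, the gas phase, with a barrier measured from the minimum at the reactant end of the path. For H8 to reach C4, the calculation gives a barrier of 28.5 kcal/mol above the minimum at the reactant end of the path, in electronic energy at ωB97M-V/def2-TZVP//B3LYP-D3(BJ)/def2-SVP in the gas phase. That is my bare number, and I start from it.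

Zero-point energy is the first thing I switch on. The step then carries a barrier of 27.0 kcal/mol above the minimum at the reactant end of the path, in electronic energy with zero-point energy at ωB97M-V/def2-TZVP//B3LYP-D3(BJ)/def2-SVP in the gas phase. Thermal terms come next. Enthalpy gives a barrier of 26.8 kcal/mol above the minimum at the reactant end of the path, in enthalpy at ωB97M-V/def2-TZVP//B3LYP-D3(BJ)/def2-SVP in the gas phase.

The quantity of activation that enters a rate constant is the thermodynamic potential of the saddle point minus that of the reactant minimum, at fixed temperature and pressure. Here I get a barrier of 27.4 kcal/mol above the minimum at the reactant end of the path, in free energy (harmonic, 1 atm) at ωB97M-V/def2-TZVP//B3LYP-D3(BJ)/def2-SVP in the gas phase. I check the same move on the level of the geometry: going from electronic energy to free energy (harmonic, 1 atm) at B3LYP-D3(BJ)/def2-SVP in the gas phase lowers the barrier, counted from the minimum at the reactant end of the path, by 1.1 kcal/mol.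

Now the low modes get their own treatment. That leaves a barrier of 27.1 kcal/mol above the minimum at the reactant end of the path, in free energy (low modes after Grimme, 1 atm) at ωB97M-V/def2-TZVP//B3LYP-D3(BJ)/def2-SVP in the gas phase. Last among the kinds comes the standard state. The harmonic route shows a barrier of 27.4 kcal/mol above the minimum at the reactant end of the path, in free energy (harmonic, 1 M) at ωB97M-V/def2-TZVP//B3LYP-D3(BJ)/def2-SVP in the gas phase. The low-mode route shows a barrier of 27.1 kcal/mol above the minimum at the reactant end of the path, in free energy (low modes after Grimme, 1 M) at ωB97M-V/def2-TZVP//B3LYP-D3(BJ)/def2-SVP in the gas phase.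

I leave the kinds of energy and keep the structures. Only the level changes now. One set of structures, the saddle point and the minima on both sides as optimised at B3LYP-D3(BJ)/def2-SVP, gives a barrier in electronic energy above the minimum at the reactant end of the path in the gas phase of 29.4 kcal/mol at B3LYP-D3(BJ)/def2-SVP, 29.8 kcal/mol at M06-2X/6-31G(d), 27.0 kcal/mol at PBE0-D3(BJ)/def2-TZVP, 28.8 kcal/mol at ωB97X-D/def2-TZVP and 28.5 kcal/mol at ωB97M-V/def2-TZVP. I compare each in turn with the level that made the geometries. One comparison: from B3LYP-D3(BJ)/def2-SVP to M06-2X/6-31G(d)//B3LYP-D3(BJ)/def2-SVP the barrier, counted from the minimum at the reactant end of the path, moves by 0.4 kcal/mol: the two values count as about the same; both barriers are in electronic energy in the gas phase. A second: from B3LYP-D3(BJ)/def2-SVP to PBE0-D3(BJ)/def2-TZVP//B3LYP-D3(BJ)/def2-SVP the barrier, counted from the minimum at the reactant end of the path, falls by 2.4 kcal/mol; both barriers are in electronic energy in the gas phase. A third: from B3LYP-D3(BJ)/def2-SVP to ωB97X-D/def2-TZVP//B3LYP-D3(BJ)/def2-SVP the barrier, counted from the minimum at the reactant end of the path, moves by 0.6 kcal/mol: the two values count as about the same; both barriers are in electronic energy in the gas phase.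

Where does the step lead? The path ends at `CB(c1c(F)c(F)c(F)c(F)c1F)N(C)C`. The geometry's level gives a -32.6 kcal/mol reaction energy between the minima at the two ends of the path, in electronic energy at B3LYP-D3(BJ)/def2-SVP in the gas phase. My home level gives a -31.9 kcal/mol reaction energy between the minima at the two ends of the path, in electronic energy at ωB97M-V/def2-TZVP//B3LYP-D3(BJ)/def2-SVP in the gas phase.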